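Start with what sits on the reacting atoms in `O=[N+]([O-])c1cccc(/[CH:8]=[CH:2]\[CH2:5][O:9][CH:7]=[CH2:4])c1>>O=[N+]([O-])c1cccc([C@@H:8]([CH2:4][CH:7]=[O:9])[CH:2]=[CH2:5])c1`. C8 carries the aryl ring, and that ring bears a nitro group in the meta position. C8 is double-bonded to C2, C2 is joined to the methylene carbon C5, and C5 is joined to the ether oxygen O9. O9 in turn carries a vinyl group, with C7 double-bonded to the terminal carbon C4.

What has to change? C4-C8 forms and O9-C5 breaks. C7-O9 rises to a double bond and C5-C2 rises to a double bond, while C4-C7 drops to a single bond and C2-C8 drops to a single bond. As drawn, from left to right, this step is a Claisen-type [3,3]-sigmatropic rearrangement of an allyl vinyl or allyl aryl ether, sulfide or amine. In the calculation, the reacting atoms at the saddle point form a ring of six atoms, in a boat shape.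

What would you expect from the structures alone? The forecaster reasoned that a boat should be less favourable than a chair because of eclipsing along the forming and breaking bonds. It expected the boat barrier to lie above the chair barrier. The forecaster reasoned that the step would swap a carbon-oxygen single bond and a carbon-carbon pi bond for a carbon-carbon single bond and a strong carbonyl pi bond. It expected that swap to release energy. It thought the lost conjugation between ring and alkene would reduce the gain.

So what do you quote as the barrier? One saddle point gives you several numbers, so fix the convention. Unless something else is named, an energy here is an electronic energy at ωB97M-V/def2-TZVP on geometries from B3LYP-D3(BJ)/def2-SVP in the gas phase and a barrier is counted from the reactant at its lowest located minimum.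

Your starting figure is a 41.1 kcal/mol barrier in electronic energy above the reactant at its lowest located minimum at ωB97M-V/def2-TZVP//B3LYP-D3(BJ)/def2-SVP in the gas phase. The blind forecast of 33.0 kcal/mol for the barrier in electronic energy above the reactant at its lowest located minimum at ωB97M-V/def2-TZVP//B3LYP-D3(BJ)/def2-SVP in the gas phase lies 8.1 kcal/mol under the calculated value.

Now walk through the kinds of energy. Zero-point energy is the vibrational energy that a molecule keeps even in its lowest vibrational state. With that term you arrive at a 39.0 kcal/mol barrier in electronic energy with zero-point energy above the reactant at its lowest located minimum at ωB97M-V/def2-TZVP//B3LYP-D3(BJ)/def2-SVP in the gas phase. Enthalpy brings a 38.8 kcal/mol barrier in enthalpy above the reactant at its lowest located minimum at ωB97M-V/def2-TZVP//B3LYP-D3(BJ)/def2-SVP in the gas phase. Going from electronic energy to enthalpy at B3LYP-D3(BJ)/def2-SVP in the gas phase lowers the barrier, counted from the reactant at its lowest located minimum, by 2.3 kcal/mol. Moving on, you meet a 39.7 kcal/mol barrier in free energy (harmonic, 1 atm) above the reactant at its lowest located minimum at ωB97M-V/def2-TZVP//B3LYP-D3(BJ)/def2-SVP in the gas phase. The low modes get their own treatment in a 39.4 kcal/mol barrier in free energy (low modes after Grimme, 1 atm) above the reactant at its lowest located minimum at ωB97M-V/def2-TZVP//B3LYP-D3(BJ)/def2-SVP in the gas phase. The standard state comes next, with a 39.7 kcal/mol barrier in free energy (harmonic, 1 M) above the reactant at its lowest located minimum at ωB97M-V/def2-TZVP//B3LYP-D3(BJ)/def2-SVP in the gas phase and a 39.4 kcal/mol barrier in free energy (low modes after Grimme, 1 M) above the reactant at its lowest located minimum at ωB97M-V/def2-TZVP//B3LYP-D3(BJ)/def2-SVP in the gas phase.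

From where do you count? The path offers a starting point of its own, and there you have a 40.4 kcal/mol barrier in electronic energy above the minimum at the reactant end of the path at ωB97M-V/def2-TZVP//B3LYP-D3(BJ)/def2-SVP in the gas phase.

And where does the step lead? The step shows a reaction energy that comes to -13.3 kcal/mol in electronic energy between the minima at the two ends of the path at B3LYP-D3(BJ)/def2-SVP in the gas phase. The calculation has a reaction energy that comes to -15.4 kcal/mol in electronic energy between the minima at the two ends of the path at ωB97M-V/def2-TZVP//B3LYP-D3(BJ)/def2-SVP in the gas phase. It also has a reaction energy that comes to -16.2 kcal/mol in electronic energy between the reactant and the product, each at its lowest located minimum at ωB97M-V/def2-TZVP//B3LYP-D3(BJ)/def2-SVP in the gas phase. The blind forecast of -15.0 kcal/mol for the reaction energy in electronic energy between the reactant and the product, each at its lowest located minimum at ωB97M-V/def2-TZVP//B3LYP-D3(BJ)/def2-SVP in the gas phase lies 1.2 kcal/mol over the calculated value and counts as a hit.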